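`O=[S@:7](C1CC1)[O:2][CH2:9][CH:1]=[CH2:3]`

When people quote "the barrier" of this step, which number do they mean, given that one saddle point can be quoted in several ways?

Start with the ring of five atoms in which the bonds change: S7, O2, C9, C1 and C3. Here is the step as drawn: `O=[S@:7](C1CC1)[O:2][CH2:9][CH:1]=[CH2:3]>>O=[S@@:7](C1CC1)([CH2:3][CH:1]=[CH2:9])=[O:2]`. As drawn, from left to right, this step is a [2,3] rearrangement of an allyl sulfinate to an allyl sulfone. Now read around the ring. The C9-O2 bond breaks and the C3-S7 bond forms, so the allyl chain ends up attached to sulfur through its other terminal carbon. C3-C1 drops to a single bond, C1-C9 rises to a double bond, and O2-S7 rises to a double bond.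

A saddle point lies between these two structures. How high is it? Does that height move when another kind of energy is counted, when the method changes, or when a continuum medium surrounds the molecule?

We need a reference before any number can be quoted. Unless the sentence names something else, read every energy as electronic energy at ωB97M-V/def2-TZVP on geometries from B3LYP-D3(BJ)/def2-SVP in the gas phase and every barrier as measured from the reactant at its lowest located minimum. Counted this way, the calculation gives the step a barrier of 36.5 kcal/mol above the reactant at its lowest located minimum, in electronic energy at ωB97M-V/def2-TZVP//B3LYP-D3(BJ)/def2-SVP in the gas phase.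

Now take the kinds of energy one at a time. Zero-point energy is the vibrational energy that a molecule keeps even in its lowest vibrational state. With that term included, the step has a barrier of 35.4 kcal/mol above the reactant at its lowest located minimum, in electronic energy with zero-point energy at ωB97M-V/def2-TZVP//B3LYP-D3(BJ)/def2-SVP in the gas phase. Enthalpy comes next, with a barrier of 35.0 kcal/mol above the reactant at its lowest located minimum, in enthalpy at ωB97M-V/def2-TZVP//B3LYP-D3(BJ)/def2-SVP in the gas phase. Free energy brings a barrier of 36.3 kcal/mol above the reactant at its lowest located minimum, in free energy (harmonic, 1 atm) at ωB97M-V/def2-TZVP//B3LYP-D3(BJ)/def2-SVP in the gas phase. A different treatment of the low modes gives a barrier of 36.0 kcal/mol above the reactant at its lowest located minimum, in free energy (low modes after Grimme, 1 atm) at ωB97M-V/def2-TZVP//B3LYP-D3(BJ)/def2-SVP in the gas phase. The other standard state then gives a barrier of 36.3 kcal/mol above the reactant at its lowest located minimum, in free energy (harmonic, 1 M) at ωB97M-V/def2-TZVP//B3LYP-D3(BJ)/def2-SVP in the gas phase. With the low modes treated as before, that standard state gives a barrier of 36.0 kcal/mol above the reactant at its lowest located minimum, in free energy (low modes after Grimme, 1 M) at ωB97M-V/def2-TZVP//B3LYP-D3(BJ)/def2-SVP in the gas phase.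

Next, the geometries stay and the method changes. Keeping the structures of the saddle point and of the minima on both sides as B3LYP-D3(BJ)/def2-SVP gave them, the barrier in electronic energy above the reactant at its lowest located minimum in the gas phase is 35.4 kcal/mol at B3LYP-D3(BJ)/def2-SVP, 41.9 kcal/mol at M06-2X/6-311+G(d,p), 36.8 kcal/mol at PBE0-D3(BJ)/def2-SVP, 39.6 kcal/mol at ωB97X-D/6-311+G(d,p) and 36.5 kcal/mol at ωB97M-V/def2-TZVP. Each method can also be set against the geometry's own level. For the first of them, going from B3LYP-D3(BJ)/def2-SVP to PBE0-D3(BJ)/def2-SVP//B3LYP-D3(BJ)/def2-SVP, in electronic energy in the gas phase, raises the barrier, counted from the reactant at its lowest located minimum, by 1.4 kcal/mol. For the next, going from B3LYP-D3(BJ)/def2-SVP to ωB97X-D/6-311+G(d,p)//B3LYP-D3(BJ)/def2-SVP, in electronic energy in the gas phase, raises the barrier, counted from the reactant at its lowest located minimum, by 4.2 kcal/mol. For the last, going from B3LYP-D3(BJ)/def2-SVP to M06-2X/6-311+G(d,p)//B3LYP-D3(BJ)/def2-SVP, in electronic energy in the gas phase, raises the barrier, counted from the reactant at its lowest located minimum, by 6.5 kcal/mol.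

The continuum media come last, and each has two models. The barrier, counted from the reactant at its lowest located minimum, falls by 1.5 kcal/mol on the way from the gas phase into a conductor-like polarizable continuum model of toluene, at B3LYP-D3(BJ)/def2-SVP, in electronic energy. Its other model brings this shift: the barrier, counted from the reactant at its lowest located minimum, falls by 1.2 kcal/mol on the way from the gas phase into the SMD (solvation model based on density) continuum model of toluene, at B3LYP-D3(BJ)/def2-SVP, in electronic energy. The second medium has its own entry: the barrier, counted from the reactant at its lowest located minimum, falls by 2.9 kcal/mol on the way from the gas phase into a conductor-like polarizable continuum model of acetonitrile, at B3LYP-D3(BJ)/def2-SVP, in electronic energy. Its other model brings the final shift: the barrier, counted from the reactant at its lowest located minimum, falls by 2.4 kcal/mol on the way from the gas phase into the SMD (solvation model based on density) continuum model of acetonitrile, at B3LYP-D3(BJ)/def2-SVP, in electronic energy.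

Where does the step lead? The path shows a reaction energy that comes to 2.9 kcal/mol between the minima at the two ends of the path, in electronic energy at B3LYP-D3(BJ)/def2-SVP in the gas phase. The step has a reaction energy that comes to -11.4 kcal/mol between the minima at the two ends of the path, in electronic energy at ωB97M-V/def2-TZVP//B3LYP-D3(BJ)/def2-SVP in the gas phase.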